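`C[CH:6]=[N+:2]=[N-:3].C[C:7](C)=[CH:8]C1OCCO1`

The bonds of this step change inside a ring of five atoms at the transition state, C6, N2, N3, C7 and C8, and the reaction as drawn is `C[CH:6]=[N+:2]=[N-:3].C[C:7](C)=[CH:8]C1OCCO1>>C[C@H:6]1[N:2]=[N:3][C:7](C)(C)[C@@H:8]1C1OCCO1`. The step drawn here, read from left to right, is a 1,3-dipolar cycloaddition of a diazo compound to an alkene.

On the left, C6 carries a methyl group and a hydrogen and is doubly bonded to N2, which is in turn doubly bonded to N3; N2 bears the formal positive charge and N3 the formal negative one. The alkene has two methyl groups on C7, while C8 carries a hydrogen and a saturated ring of five atoms with two oxygens. Two bonds form, C6-C8 and N3-C7, joining the ends of the three-atom chain to the two alkene carbons. C6-N2 drops to a single bond, and C8-C7 drops to a single bond. The formal charges are gone on the right, where a neutral ring holds both nitrogens side by side.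

The drawing leaves the energies open. How high does the saddle point between these two ends stand? How much does that number depend on the level applied to the same geometries? And where does the step end?

Energies are given in electronic energy at ωB97M-V/def2-TZVP//B3LYP-D3(BJ)/def2-SVP in the gas phase and a barrier is counted from the separated molecules, unless something else is named. The saddle point of the step presents a barrier of 12.5 kcal/mol at ωB97M-V/def2-TZVP//B3LYP-D3(BJ)/def2-SVP in the gas phase, in electronic energy, above the separated molecules.

What do other levels give for the same saddle point? Level after level on the same structures (the saddle point and the minima on both sides, from B3LYP-D3(BJ)/def2-SVP), the barrier in electronic energy above the separated molecules in the gas phase reads 8.3 kcal/mol at B3LYP-D3(BJ)/def2-SVP, 17.0 kcal/mol at B3LYP/6-31G(d), 8.1 kcal/mol at PBE0-D3(BJ)/def2-SVP and 12.5 kcal/mol at ωB97M-V/def2-TZVP.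

How large is each shift against the level that supplied the geometries? With B3LYP-D3(BJ)/def2-SVP as the reference, B3LYP/6-31G(d)//B3LYP-D3(BJ)/def2-SVP gives a barrier, counted from the separated molecules, that is 8.7 kcal/mol higher, in electronic energy in the gas phase. And the remaining level? With B3LYP-D3(BJ)/def2-SVP as the reference, PBE0-D3(BJ)/def2-SVP//B3LYP-D3(BJ)/def2-SVP moves the barrier, counted from the separated molecules, by no more than 0.2 kcal/mol, in electronic energy in the gas phase: the two values count as about the same.

Where does the ring closure lead? The step shows a -32.4 kcal/mol reaction energy at B3LYP-D3(BJ)/def2-SVP in the gas phase, in electronic energy, between the minima at the two ends of the path. The calculation gives a -40.7 kcal/mol reaction energy at ωB97M-V/def2-TZVP//B3LYP-D3(BJ)/def2-SVP in the gas phase, in electronic energy, between the minima at the two ends of the path.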